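Which bonds have to be made and broken, and between which labelled atoms, in this step: `COCc1ccc(/[N:6]=[CH:7]/[C:4](C)=[N+:3]=[N-:8])cc1>>COCc1ccc(-[n:6]2[cH:7][c:4](C)[n:3][n:8]2)cc1`?

The step drawn here, read from left to right, is a ring closure of an alpha-diazoimine to a 1,2,3-triazole.

N6-N8 has to be made, between the imine nitrogen N6 and the terminal diazo nitrogen N8. No bond has to be broken outright. N6 and N8 are the two ends of an open chain of five atoms.

Let us read the reactant along that chain. N6 bears a benzene ring and is doubly bonded to C7. C7 carries one hydrogen and is joined by a single bond to C4. C4 carries a methyl group and is doubly bonded to N3, and N3 is doubly bonded to N8. N3 has the formal positive charge and N8 the formal negative charge. On the benzene ring, para to N6, stands a methoxymethyl group.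

Now write the product with localised bonds. N6-C7 and C4-N3 each drop to a single bond, and C7-C4 rises to a double bond. The new ring is five-membered and aromatic as drawn, made up of N6, C7, C4, N3 and N8. In it N6 bears the benzene ring, C7 its hydrogen and C4 its methyl group, while N3 and N8 bear no substituent and no formal charge.

The two barriers told here count from the minimum at the reactant end of the path; in this class one molecule passes through the saddle point; all at B3LYP-D3(BJ)/def2-SVP in the gas phase, the geometries and harmonic frequencies too.

To the electronic barrier is added the change in zero-point energy, the energy that a molecule's vibrations keep even at absolute zero.

This step's barrier is 6.6 kcal/mol in electronic energy and 6.4 kcal/mol with zero-point energy: a correction of -0.2 kcal/mol.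

Among 38 steps of this class the correction runs from -0.3 kcal/mol to -0.1 kcal/mol in four cases of five, with -0.2 kcal/mol as its median; the step told here lies inside that range.

For a further step of the class: its electronic barrier less 0.2 kcal/mol, margin 0.1 kcal/mol: enough in at least four of five counted steps.

Checked on this step itself: 6.4 kcal/mol from the rule, 6.4 kcal/mol from the calculation, a distance of 0.0 kcal/mol, inside the margin.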